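Bonds to make and break in `C/C(O)=[C:9](O)\[C:6]([OH:7])=[C:2](/C)N>>[H]/[O+:7]=[C-:6]/[C:2](C)(N)/[C:9](O)=C(\C)O`: C9-C2 forms, C9-C6 breaks. The class of this step gathers steps that start from one molecule, drawn from a public data set and recomputed at one level, in each of which, as here, a carbon-carbon bond forms, a carbon-carbon bond breaks, a carbon-oxygen single bond becomes a double bond and a carbon-carbon double bond becomes a single bond. In the steps of one class the same bonds change and the same ones share an atom; the members have at most 10 non-hydrogen atoms.

The reactant is one open chain of four carbons carrying two carbon-carbon double bonds: the unlabelled end carbon is doubly bonded to C9, C9 is singly bonded to C6, and C6 is doubly bonded to C2. Each carbon of the chain bears oxygen or nitrogen, and none bears hydrogen. The unlabelled end carbon holds a methyl group and a hydroxyl group. C9 holds one hydroxyl group. C6 holds the hydroxyl group whose oxygen is O7. C2 holds a methyl group and an amino group. The molecule is drawn neutral, with no formal charges.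

Four labelled atoms are in play: C9, C6, C2 and O7. C9 is the atom that changes partner, from C6 to C2, and the bond between those two partners is also involved: C6-C2 drops to a single bond. On the far side of C6, C6-O7 rises to a double bond. At the saddle point C9, C6 and C2 form a three-membered ring, with O7 outside it.

The product's chain is branched at C2, which now bears four groups: methyl, amino, C6 and C9. C6 has two neighbours, C2 and O7, and carries a formal negative charge. O7, bearing its hydrogen, carries a formal positive charge.

Both barriers count from the minimum at the reactant end of the path, at B3LYP-D3(BJ)/def2-SVP, with geometries and harmonic frequencies of that level, as an ideal gas at 298.15 K and 1 atm; in this class one molecule passes through the saddle point. To the electronic barrier are added the changes in zero-point energy and thermal enthalpy and the entropy term, which is minus the temperature times the change in entropy. This step's barrier goes from 58.0 kcal/mol in electronic energy to 58.2 kcal/mol in free energy: by +0.2 kcal/mol. Taken alone the entropy term amounts to +1.9 kcal/mol; with one molecule, translation is kept and rotation nearly so, and what changes is vibration. 65 steps counted for the class: a median correction of -1.3 kcal/mol, four in five between -2.2 kcal/mol and -0.6 kcal/mol; this step's correction lies over that range. A margin of 0.9 kcal/mol around the electronic barrier less 1.3 kcal/mol took in at least four in five of these steps: keep it for a further step. On this step the rule predicts 56.7 kcal/mol, the calculation finds 58.2 kcal/mol, 1.5 kcal/mol away, outside the margin.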